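What has to be made and broken in `CC[C:1](/[CH:8]=[N:9]/C1CCC1)=[N+:7]=[N-:5]>>CC[c:1]1[cH:8][n:9](C2CCC2)[n:5][n:7]1`, and what sits at the reacting atoms?

N9-N5 is the one bond that has to be made, and no bond has to be broken. The step drawn here, read from left to right, is a ring closure of an alpha-diazoimine to a 1,2,3-triazole.

The molecule on the left is an open chain with two functional groups on C1: the diazo group, with N7 next to C1 and N5 at its end, and the imine, with C8 as its carbon and N9 as its nitrogen. As drawn, N7 bears a formal positive charge and N5 a formal negative one. The new bond N9-N5 joins the imine nitrogen to the end nitrogen of the diazo group, and this closes the ring. In a drawing of the product with localised bonds, N9-C8 and C1-N7 drop to single bonds and C8-C1 rises to a double bond. The molecule on the right is a triazole, a five-membered ring of two carbons and three nitrogens in an unbroken row, and it carries no formal charges. An ethyl group sits on C1, a hydrogen on C8 and a cyclobutyl group on N9, and in the product N9 is a ring nitrogen bearing that cyclobutyl group.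

The class is one in which one molecule becomes another; the level is B3LYP-D3(BJ)/def2-SVP in the gas phase, for geometries and harmonic frequencies too; each reaction energy is the difference between the reactant and the product, each at its lowest located minimum: what the product side has, less what the reactant side has; the free energies refer to 298.15 K and to ideal gases at 1 atm each; by the entropy term is meant minus the temperature times the step's change of entropy: plus where entropy falls, minus where it rises. This step has an electronic reaction energy of -22.3 kcal/mol; in free energy it stands at -19.4 kcal/mol: a correction of +2.9 kcal/mol. As many molecules come out as went in, so free motion is neither won nor lost to speak of: the entropy term alone comes to +1.5 kcal/mol; beside the entropy term stands +1.4 kcal/mol of zero-point energy and thermal enthalpy. Across all classes, over 17,607 computed steps in which one molecule becomes another (none larger than 26 non-hydrogen atoms), the median correction is +0.1 kcal/mol, four in five from -1.6 kcal/mol to +3.1 kcal/mol; so the rule by the count of molecules reads, for a step of no known class: its electronic reaction energy unchanged, with 3.0 kcal/mol as the margin. Within the class, over 92 counted steps, the correction has its median at +3.1 kcal/mol; +2.3 kcal/mol to +3.7 kcal/mol holds four of five; the step told here stands inside that range. The class's own rule puts the reaction energy in free energy of a further step of the class at its electronic reaction energy plus 3.1 kcal/mol, margin 0.8 kcal/mol (that range's widest reach from the median: at least four in five of the counted corrections are inside that margin); it is the correction's spread that the margin measures: how accurate the reaction energy is at this level is another matter. Worked on this step, the rule by the count of molecules keeps -22.3 kcal/mol; the calculation has -19.4 kcal/mol; the two lie 2.9 kcal/mol apart, inside the count's margin of 3.0 kcal/mol. By the class's median, -22.3 kcal/mol plus 3.1 kcal/mol, the estimate for this step is -19.2 kcal/mol: a gap of 0.2 kcal/mol to the computed -19.4 kcal/mol, inside the class's margin of 0.8 kcal/mol; here the class's rule comes nearer.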